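`CC[S@:2](=O)c1cccc(C#N)c1.C[C:8](=[O:1])[O:5][OH:6]`

How does the barrier of this step differ between two kinds of calculation, and what do I allow for on a next step of its kind? Let us begin at the two reacting centres. The sulfur S2 carries an ethyl group, one oxygen and a benzene ring, and that ring has a cyano group meta to the sulfur. On the other partner, the peroxide oxygen O6 carries the hydrogen H6 and is joined to O5. O5 sits on the carbonyl carbon C8, which also bears the doubly bonded O1 and a methyl group. Here is the reaction as drawn: `CC[S@:2](=O)c1cccc(C#N)c1.C[C:8](=[O:1])[O:5][OH:6]>>CC[S@:2](=O)(c1cccc(C#N)c1)=[O:6].C[C:8]([OH:1])=[O:5]`. The step drawn here, read from left to right, is an oxidation of a sulfoxide to a sulfone by a peracid. The barrier is computed for the neutral sulfoxide and the neutral peracid in the gas phase, so it gives no rate, and this step alone does not show how a sulfoxide compares with its sulfide.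

Now follow the named atoms. O6 is the atom that changes partners: the S2-O6 bond forms, while the O6-O5 bond breaks and the O6-H6 bond breaks. H6 goes to the other end of the peracid, where the H6-O1 bond forms. At C8 the two oxygens exchange roles: C8-O1 drops to a single bond and O5-C8 rises to a double bond. In the sulfone `CC[S:2](=O)(=[O:6])c1cccc(C#N)c1`, S2 now bears two doubly bonded oxygens. The other product, `C[C:8](=[O:5])[OH:1]`, is acetic acid, with O5 as its carbonyl oxygen.

On geometries from B3LYP-D3(BJ)/def2-SVP throughout: electronic energies in the gas phase, with barriers from the separated molecules. -3.4 kcal/mol: by so much this step's barrier moves from M06-2X/def2-TZVP, 22.4 kcal/mol, to ωB97M-V/def2-TZVP, 19.0 kcal/mol. Over 44 steps of the class, computed alike, that change has a median of -3.4 kcal/mol; its middle eight tenths run from -3.8 kcal/mol to -3.1 kcal/mol: this step lies inside that span. What carries over to a next step computed alike is the barrier at M06-2X/def2-TZVP plus the class's median, with an allowance of 0.4 kcal/mol, as an estimate of the barrier at ωB97M-V/def2-TZVP: in the class itself that held for eight of ten or more of the steps. Two distances for this step: 3.4 kcal/mol between its barriers at M06-2X/def2-TZVP and at ωB97M-V/def2-TZVP as they stand, 0.0 kcal/mol once the median is added (19.0 kcal/mol): the latter is within the allowance. This step is itself among the 44 steps counted.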